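Which bonds have to be made and broken in `C/[N:7]=[N+:4](\C)[N-:6]c1ccccc1.CO[C:8]#[CH:9]>>CO[C:8]1=[CH:9][N:7](C)[N:4](C)[N:6]1c1ccccc1`?

As drawn, from left to right, this step is a 1,3-dipolar cycloaddition of an azimine to an alkyne.

Two bonds form, N7-C9 and N6-C8, and each joins a nitrogen to a carbon. No bond breaks as drawn. N7-N4 drops from a double to a single bond, and C9-C8 drops from a triple to a double bond. N4 and N6 are joined by a single bond on both sides of the arrow. The phenyl group, both methyl groups and the methoxy group keep all their bonds as drawn.

Which atoms does each molecule bring? The azimine `C/[N:7]=[N+:4](\C)[N-:6]c1ccccc1` brings the chain N7, N4, N6. N7 is one end of it, with a methyl group and the double bond to N4. N4 is the middle atom, with the second methyl group and the formal positive charge. N6 is the other end, with the phenyl group and the formal negative charge. The alkyne `[CH:9]#[C:8]OC` brings C8 and C9. C8 carries the methoxy group through its oxygen, and C9 carries one hydrogen.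

Which end meets which? As drawn, the methyl-bearing N7 meets the hydrogen-bearing C9, and the phenyl-bearing N6 meets the methoxy-bearing C8.

What is new in the product `CO[C:8]1=[CH:9][N:7](C)[N:4](C)[N:6]1c1ccccc1`? It has a five-membered ring made of the five reacting atoms, and the formal charges of the azimine are gone. The double bond of the ring lies between the methoxy-bearing C8 and the hydrogen-bearing C9. N7, N4 and N6 are now three neutral nitrogens in a row, bearing methyl, methyl and phenyl.

Gas phase, electronic energies, barriers from the separated molecules; the geometries come from B3LYP-D3(BJ)/def2-SVP.

From M06-2X/def2-TZVP to ωB97M-V/def2-TZVP this step's barrier goes from 14.3 kcal/mol to 13.3 kcal/mol: by -1.0 kcal/mol.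

In its class, 255 steps computed alike, the same change comes to -0.9 kcal/mol in the median and to between -1.7 kcal/mol and -0.2 kcal/mol in eight of ten: this step lies inside that span.

What to allow for on a next step of this class computed alike: 0.8 kcal/mol around the barrier at M06-2X/def2-TZVP with the class's median added, as in eight of ten or more of these steps.

On this step itself 14.3 kcal/mol with the median added gives 13.4 kcal/mol, 0.1 kcal/mol from the 13.3 kcal/mol at ωB97M-V/def2-TZVP: within that allowance.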